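What changes in this ketene cycloaddition when the isopropoxy group on the alkyne partner is replaced by a methoxycarbonyloxy group?

Let us begin with what both reactions share. Each starts from the same ketene, `O=C=C(F)F`, and from a terminal alkyne. The isopropoxy reaction is drawn as `O=[C:1]=[C:8](F)F.CC(C)OC[C:9]#[CH:5]>>CC(C)OC[C:9]1=[CH:5][C:1](=O)[C:8]1(F)F`. In both reactions C8-C9 forms, C1-C5 forms, C5-C9 drops to a double bond and C8-C1 drops to a single bond, giving a ring ketone with two fluorines on C8.

Now the difference. C9 carries a methylene carbon, and that carbon carries an oxygen. In `C#CCOC(C)C` this oxygen bears an isopropyl group, and in `C#CCOC(=O)OC` it bears a methoxycarbonyl group. The change therefore sits further off, on no atom that gains a bond and next to none.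

That leaves two questions. How high is each barrier, and what differs at each transition state?

Take the energies. Here, the level is ωB97M-V/def2-TZVP//B3LYP-D3(BJ)/def2-SVP in the gas phase, the energies are given in electronic energy and a barrier is counted from the separated molecules, unless something else is named. In the calculation, going from the methoxycarbonyloxy member to the isopropoxy member lowers the barrier in electronic energy above the separated molecules at ωB97M-V/def2-TZVP//B3LYP-D3(BJ)/def2-SVP in the gas phase by 2.9 kcal/mol, from 8.4 kcal/mol to 5.5 kcal/mol. Beside this stands a second pair of barriers: the barrier in electronic energy above the separated molecules at B3LYP-D3(BJ)/def2-SVP in the gas phase for the methoxycarbonyloxy member, 2.6 kcal/mol, is higher than that for the isopropoxy member, 0.2 kcal/mol.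

Now the transition states, where bond orders are Wiberg bond orders in the IAO basis and charges are IAO charges, at B3LYP-D3(BJ)/def2-SVP. The side chain hangs on C9, and the new bond at that atom is C8-C9. The other new bond is C1-C5. Which of the two has come further? At the transition state of the methoxycarbonyloxy member, C1-C5 is further along than C8-C9, and at the transition state of the isopropoxy member, C1-C5 is further along than C8-C9. On the position along the path, the transition state is early in both members. Comparing the two structures, the two members are about the same in the mean share of their change in bond order that the two forming bonds have made, the charge on C1, the charge on C5, the charge on C9 and the synchronicity, all at the transition state.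

Where does the step end? The products are `CC(C)OCC1=CC(=O)C1(F)F` and `COC(=O)OCC1=CC(=O)C1(F)F`, and the reaction energy in electronic energy between the separate, relaxed molecules of the two sides at ωB97M-V/def2-TZVP//B3LYP-D3(BJ)/def2-SVP in the gas phase for the methoxycarbonyloxy member, -74.8 kcal/mol, and that for the isopropoxy member, -74.8 kcal/mol, are about the same.

That leaves C8, the partner of C9 in the new bond. In the calculation, the charge on C8 at the transition state of the methoxycarbonyloxy member, 0.41 e, is more positive than that at the transition state of the isopropoxy member, 0.37 e.

Does the barrier go along with the charge on C8 here?

In this pair the lower barrier in electronic energy above the separated molecules at ωB97M-V/def2-TZVP//B3LYP-D3(BJ)/def2-SVP in the gas phase goes with the less positive charge on C8 at the transition state.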